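`s1c2c(cc1C(=O)N[C@@H]1c3ccccc3CC1)[nH]n[c:6]2[NH:2][C:3](=[O:1])[c:7]1[cH:5]cc(N2CCN(CC2)C)cc1`

The moving part is the bond C3-N2, which joins the carbonyl carbon to the amide nitrogen of this molecule: `s1c2c(cc1C(=O)N[C@@H]1c3ccccc3CC1)[nH]n[c:6]2[NH:2][C:3](=[O:1])[c:7]1[cH:5]cc(N2CCN(CC2)C)cc1`. C3 carries O1 and, through C7, a benzene ring with a methylpiperazine para to the amide. N2 carries H2 and C6, a carbon of a pyrazole fused to a thiophene, and another amide on that thiophene leads to an indane. No bond forms or breaks: this is a turn around the bond from carbon to nitrogen in an N-aryl amide. Start and end are drawn alike, and the change lies wholly in the way the groups on C3 and N2 sit around that bond. Both geometries and energies were produced by OrbMol v2, a neural network potential.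

The forecaster read the start as the usual trans secondary amide, with C6 on the side of O1 and H2 opposite, and the end as the form with H2 beside O1 and the aromatic groups sharing a side. It judged the overlap of the nitrogen lone pair with the carbonyl, broken by the rotation, to be already weakened from both directions, as the lone pair leaked through C6 into the electron-poor fused pyrazole and the piperazinyl-substituted ring pushed electron density through C7 into the carbonyl. That argued for a barrier below that of a simple alkyl amide, but the forecaster added some height back for the planar start, which it thought gained from a contact between O1 and the ring sulfur and from H2 pointing towards the pyrazole ring nitrogen. For the end form it pictured the aromatic rings face to face and forced out of the amide plane, at the cost of conjugation and the sulfur contact, with offset stacking between the electron-rich benzene ring and the poor bicycle repaying only part of this. At the saddle it saw C3-N2 losing its partial double-bond character and growing, while a pyramidalising nitrogen or conjugation with C6 held that growth in check.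

Values are gas-phase electronic energy, counted from the first minimum. The path from start to end crosses a saddle point 14.0 kcal/mol above the start. The path began from a single initial conformer. On the barrier the forecaster said 16.0 kcal/mol, which is 2.0 kcal/mol too high. The step ends 1.5 kcal/mol above its start, and that leaves 12.5 kcal/mol for the reverse step. On the end minus the start the forecaster gave 4.5 kcal/mol, which is 3.0 kcal/mol too high. The potential imitates ωB97M-V/def2-TZVPD.

The atoms around the amide unit trace the course of the motion. The side of O1 is held by C6 before the turn and by H2 after the turn. Before the turn the dihedral angle O1-C3-N2-H2 is about 170°, at the saddle point 81°, after the turn about 10°, and the dihedral angle O1-C3-N2-C6 is about 0° before the turn, -48° in the transition structure and about -160° after the turn. At the saddle point C6 and H2 straddle the carbonyl plane and lean toward O1. C3-N2 moves from 1.37 Å before the turn to 1.45 Å at the saddle point and to 1.38 Å after the turn. The guess for the axis at the saddle point, 1.44 Å, lay 0.01 Å too short. The sum of the three bond angles at N2 reads about 340° in the transition state, against 360° before the turn and 359° after the turn. Only one of the two paths over the top was computed. Beyond the central bond, the carbonyl and the aromatic groups respond as well. Before the turn C3-O1 is 1.22 Å, at the transition state 1.21 Å, after the turn 1.22 Å, and at the saddle point C3-C7 stands at 1.47 Å; it is 1.49 Å before the turn and 1.49 Å after the turn. The group joined through C7-C3 turns as well, and the tilt about C7-C3, counted from flat, goes from about 20° before the turn to about 5° at the transition state and to about 30° after the turn. A turn about N2-C6 comes with the motion.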